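Look at `C[C:4](=O)[C@:9]1(C)[CH:8]=[CH:2][C:7](c2ccccn2)=[CH:1]1`, and you see a five-membered carbon ring with two double bonds. C9 is the quaternary ring carbon: it carries a methyl group and an acetyl group, whose carbonyl carbon is C4. Beside C9 sits C8, a ring carbon with one hydrogen. What has to happen? C4-C9 breaks and C4-C8 forms, which carries the acetyl group over to the neighbouring ring carbon. Around the ring, C9-C1 rises to a double bond, C2-C7 rises to a double bond, C8-C2 drops to a single bond and C7-C1 drops to a single bond.

Now the one change. The member `C[C:4](=O)[C@:9]1(C)[CH:8]=[CH:2][C:7](c2ccccn2)=[CH:1]1` has a 2-pyridyl group on C7, and `C[C:4](=O)[C@@:9]1(C)[CH:8]=[CH:2][C:7](c2ccc(C#N)cc2)=[CH:1]1` has a 4-cyanophenyl group there. C7 forms and breaks no bond. It lies two bonds from C8 through C2 and two bonds from C9 through C1.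

What might you expect from the structures alone? The forecaster reasoned that the carbonyl group would draw some density out of the ring, leaving a small positive charge partly on C7. The forecaster thought the 4-cyanophenyl group would drain density from C7 and should raise the barrier. The forecaster judged the 2-pyridyl group the milder withdrawer, and it expected that group to disturb the migrating system less. It expected the 2-pyridyl member to have the lower barrier by a small gap.

The level is ωB97M-V/def2-TZVP//B3LYP-D3(BJ)/def2-SVP in the gas phase and the energies are given in electronic energy, unless something else is named; a barrier is counted from the reactant at its lowest located minimum. The blind forecast that the 2-pyridyl member would have the lower barrier does not hold: the barrier in electronic energy above the reactant at its lowest located minimum at ωB97M-V/def2-TZVP//B3LYP-D3(BJ)/def2-SVP in the gas phase for the 2-pyridyl member, 30.0 kcal/mol, is higher than that for the 4-cyanophenyl member, 28.6 kcal/mol. On the size of the gap, the blind forecast of 1.2 kcal/mol for the gap by which the 2-pyridyl member would lie below the other, both barriers taken in electronic energy above the reactant at its lowest located minimum at ωB97M-V/def2-TZVP//B3LYP-D3(BJ)/def2-SVP in the gas phase, came out 2.6 kcal/mol too large. The barrier in electronic energy above the reactant at its lowest located minimum at ωB97M-V/def2-TZVP//B3LYP-D3(BJ)/def2-SVP in the gas phase of the 4-cyanophenyl member lies 1.4 kcal/mol below that of the 2-pyridyl member.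

What do the optimised transition states show for the two bonds to C4? Bond orders are Wiberg bond orders in the IAO basis, at B3LYP-D3(BJ)/def2-SVP. C4-C8 at the transition state of the 2-pyridyl member, 1.98 Å, and C4-C9, 1.99 Å, are about the same. C4-C8 at the transition state of the 4-cyanophenyl member, 1.99 Å, and C4-C9, 2.01 Å, are about the same.

How far has each bond come? At the transition state of the 2-pyridyl member, C4-C8 is less advanced than C4-C9. C4-C9 is further along than C4-C8 at the transition state of the 4-cyanophenyl member. Set side by side, the two members are about the same in the C4-C8 distance, the C4-C9 distance, the share of its change in bond order that C4-C8 has made and the share of its change in bond order that C4-C9 has made, all at the transition state. Along the path, the transition state is central in both members.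

Where does the step end? The reaction energy in electronic energy between the separate, relaxed molecules of the two sides at ωB97M-V/def2-TZVP//B3LYP-D3(BJ)/def2-SVP in the gas phase for the 2-pyridyl member, -2.1 kcal/mol, and that for the 4-cyanophenyl member, -2.5 kcal/mol, are about the same.

And the two barriers on the geometries' own footing? The barrier in electronic energy above the reactant at its lowest located minimum at B3LYP-D3(BJ)/def2-SVP in the gas phase for the 4-cyanophenyl member, 25.7 kcal/mol, is lower than that for the 2-pyridyl member, 26.9 kcal/mol.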